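The moving part is a single bond between two aromatic rings, and turning about it carries the ring atoms beside that bond past one another. Molecule A, `COc1cc2[n:2][c:5](-[c:12]3scc[cH:9]3)[n:11](-[c:10]3[cH:1]c4nc(N)nc(N)c4c[c:6]3[Cl:4])[c:3]2[cH:8]c1OC`, has this bond as N11-C10, running from a ring nitrogen of a dimethoxybenzimidazole to a carbon in the benzene ring of a diaminoquinazoline. Molecule B, `COC(=O)c1[nH][c:18](C(OC)=[O:20])[c:21](-[c:16]2[cH:13][nH]c3ccc(Cl)c[c:14]32)[c:15]1-[c:17]1c[nH]c2ccccc21`, has it as C21-C16, running from a carbon of a pyrrole diester to a carbon in the five-membered ring of a chloroindole. Each shows a rotation about the bond linking two aromatic rings, by way of the flat form. Alike in both, the axis leaves a five-membered ring at its near end; at its far end stands a six-membered ring in molecule A and a five-membered ring in molecule B, and the near atom is a nitrogen in the first and a carbon in the second. The coordinates and energies were computed with OrbMol v2, which is a neural network potential. Of the four atoms beside the axis of molecule A, C5 bears an aryl ring, C3 belongs to a fused ring, C6 bears a chlorine and C1 bears a hydrogen. Next to the axis of molecule B, C14 belongs to a fused ring, C13 bears a hydrogen, C18 bears an acyl carbon and C15 bears an aryl ring. The fused-ring, aryl and hydrogen positions recur in both drawings, whereas the chlorine of molecule A has the ester group of molecule B as its counterpart.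

In the flat form of molecule A C5 lines up with C1, and C3 with C6. The twist about N11-C10 of molecule A moves from about 75° through 15° in the transition state to about 70°, and the dihedral angle C5-N11-C10-C6 of molecule A measures -171° in the transition structure. Here C12 is the thiophene carbon bonded to C5, and H1 sits on C1 in the benzene ring of the quinazoline. Where C5 of molecule A passes C1, the nearest approach is C12···H1 at 2.16 Å; where C3 of molecule A passes C6, the nearest approach is H8···Cl4 at 2.41 Å. The atom H8 sits on the benzimidazole carbon bonded to C3. At the start the angle C3-N11-C10 of molecule A is 124°, at the saddle point 130°, at the end 125°. C5-C12 of molecule A turns as well on the way. That bond carries the thiophene ring.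

In the flat form of molecule B C18 lines up with C13, and C15 with C14. The twist about C21-C16 of molecule B is about 45° at the start, 1° at the transition state and about 45° at the end. The atom O20 is the carbonyl oxygen of the ester on C18, and H13 sits on C13, beside the indole nitrogen. Where C18 of molecule B passes C13, the nearest approach is O20···H13 at 1.91 Å. C15-C17 of molecule B turns as well on the way. That bond carries the unsubstituted indole.

Gas-phase electronic energy is meant, counted from the starting minimum. The crossing costs a 28.8 kcal/mol barrier for molecule A and a barrier of 10.5 kcal/mol for molecule B. Each barrier comes from one starting conformer only. End minus start of molecule A is 0.1 kcal/mol, too little to call one the lower, and the second minimum of molecule B sits 1.2 kcal/mol above the first. The potential imitates ωB97M-V with def2-TZVPD. The passages treated here are those with the atom pairings named above. Each molecule has a single computed transition state here, and others may exist. Set side by side, the pair gives one comparison. Molecule A has the higher barrier, 18.3 kcal/mol above that of molecule B. Molecule A carries methoxy and amino groups, and molecule B carries a chlorine on the benzene ring of its indole. These molecules differ in more than the groups next to the axis.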